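`[CH:6]#[N+:8][O-:9].COC(=O)[C:7]#[N:3]`

The structures as drawn place one hydrogen on C6 and a methyl ester group on C7: `[CH:6]#[N+:8][O-:9].COC(=O)[C:7]#[N:3]>>COC(=O)[c:7]1[o:9][n:8][cH:6][n:3]1`. As drawn, from left to right, this step is a 1,3-dipolar cycloaddition of a nitrile oxide to a cyano group. The nitrile oxide `[CH:6]#[N+:8][O-:9]` is the parent of its kind: C6 is triply bonded to N8, N8 carries a formal positive charge, and O9, bonded to N8, carries a formal negative charge. The partner `COC(=O)[C:7]#[N:3]` is a methyl ester whose carbonyl carbon bears the cyano group, with C7 triply bonded to N3. Two bonds form, C6-N3 and O9-C7, and they close a five-membered ring in the product `COC(=O)[c:7]1[n:3][cH:6][n:8][o:9]1`. In that ring C7 stands between O9 and N3, and C6 stands between N8 and N3. C6-N8 and N3-C7, triple as drawn on the left, are ring bonds on the right, and the formal charges are gone. The level is B3LYP-D3(BJ)/def2-SVP throughout, and the kind of energy is electronic; the zero of every barrier is the separated molecules; the structures are the gas-phase ones throughout, and a solvent model is laid on them in single-point calculations. In the gas phase this step's barrier is 10.4 kcal/mol; in a conductor-like polarizable continuum model of acetonitrile it is 13.2 kcal/mol; the shift with the change of medium is +2.8 kcal/mol. Across the 66 steps counted in this class, the shift of the barrier has +3.7 kcal/mol as its median and +2.7 kcal/mol to +5.1 kcal/mol as the span of eight in ten; this step is one of the counted; it lies within that span. For a further step that belongs to this class, the barrier in the gas phase plus 3.7 kcal/mol serves as the estimate of the one in the conductor-like model of acetonitrile, the margin being 1.4 kcal/mol (so far does the span reach from its median); such a margin leaves the continuum model's own error aside. Worked through for this step, 10.4 kcal/mol plus 3.7 kcal/mol equals 14.1 kcal/mol, beside 13.2 kcal/mol computed in the conductor-like model of acetonitrile, so that 0.9 kcal/mol lies between the two, inside the margin; with nothing added the gap would be 2.8 kcal/mol.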